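What sits on the reacting atoms? The reaction as drawn is `[CH:5]#[N+:3][CH2-:2].CC(C)[C:8]#[CH:4]>>CC(C)[C:8]1=[CH:4][CH2:2][N:3]=[CH:5]1`. C8 bears the isopropyl group, C4 bears one hydrogen, and a triple bond joins them. C2 bears two hydrogens, C5 bears one, and N3 stands between them. The step drawn here, read from left to right, is a 1,3-dipolar cycloaddition of a nitrile ylide to an alkyne. Partner A is `[CH:5]#[N+:3][CH2-:2]`, which bears C2, N3 and C5, and partner B is `[CH:4]#[C:8]C(C)C`, which bears C4 and C8.

Which bonds must change? C5-C8 and C2-C4 form, and no bond is drawn to break. The triple bonds C8-C4 and N3-C5 appear as double bonds in the product. The isopropyl group stays as it is in the drawing. The product is a five-membered ring.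

What may one anticipate before any number is in hand? The forecaster reasoned, probably mistakenly, that C2 is the nucleophilic end of partner A; in a nitrile ylide that end is usually the nitrile carbon, here C5. It reasoned, probably also mistakenly, that the isopropyl group on C8 would polarise the triple bond and leave C4 as the electrophilic site; an alkyl group is a weak donor and tends to make the far carbon the more nucleophilic one. The forecaster concluded that C2-C4 would be the more advanced bond and that C5-C8 would trail, with C2-C4 clearly the shorter of the two at the saddle point. The forecaster judged that the reactivity of partner A and the weak activation of partner B would fix the height of the climb above the complex.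

Each of these claims needs testing, and the geometry is the place to start. How long are the two forming bonds at the saddle point? The optimised structure has C5-C8 at 2.46 Å and C2-C4 at 2.43 Å at the transition state. The forecast of 2.60 Å for C5-C8 was 0.14 Å too long, which counts as a hit. For the other forming bond, the forecast of 2.20 Å for C2-C4 was 0.23 Å too short. For scale, the path ends with a C5-C8 distance of 1.48 Å at the product end of the path and a C2-C4 distance of 1.50 Å.

A distance is one measure, and a sceptic wants a second. Charges are IAO charges and bond orders are Wiberg bond orders in the IAO basis, at B3LYP-D3(BJ)/def2-SVP. How far has each bond come? The saddle point shows C5-C8 with a bond order of 0.21 at the transition state and C2-C4 with a bond order of 0.22. C5-C8 stands at 19% of its change in bond order, and C2-C4 stands at 22% of its change in bond order. The calculation assigns a synchronicity of 0.94 at the transition state. Comparing the two bonds, the blind forecast that C2-C4 would be further along than C5-C8 at the transition state does not hold: C2-C4 and C5-C8 are about equally far along at the transition state.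

Does anything stand between the two ends of the path, and where does the saddle point lie? The path runs in one stage, and the saddle point is early.

Energies need a stated convention before they mean anything. Here, the setting, unless another is named: free energy (harmonic, 1 M), ωB97M-V/def2-TZVP//B3LYP-D3(BJ)/def2-SVP, the gas phase, with a barrier measured from the complex of the two partners. How high is the climb? The calculation gives a barrier that comes to 16.2 kcal/mol above the complex of the two partners, in free energy (harmonic, 1 M) at ωB97M-V/def2-TZVP//B3LYP-D3(BJ)/def2-SVP in the gas phase. The blind forecast of 11.0 kcal/mol for the barrier in free energy (harmonic, 1 M) above the complex of the two partners at ωB97M-V/def2-TZVP//B3LYP-D3(BJ)/def2-SVP in the gas phase was 5.2 kcal/mol too low.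

What does it cost to bend each partner into shape, and what is paid back? The electronic distortion energy of partner A at B3LYP-D3(BJ)/def2-SVP in the gas phase, 10.5 kcal/mol, is larger than that of partner B, 7.2 kcal/mol. The 10.5 kcal/mol of electronic energy to distort partner A, the 7.2 kcal/mol of electronic energy to distort partner B and the electronic interaction energy of -10.5 kcal/mol between them add up to the barrier of 7.2 kcal/mol in electronic energy above the separated molecules at B3LYP-D3(BJ)/def2-SVP in the gas phase.

One question remains: where does the step end? At the far side of the saddle point comes a reaction energy that comes to -81.3 kcal/mol between the minima at the two ends of the path, in free energy (harmonic, 1 M) at ωB97M-V/def2-TZVP//B3LYP-D3(BJ)/def2-SVP in the gas phase.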